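`CC(C)(C)/[N:9]=[C:6](\C)[N:7]=[N+:5]=[N-:4]`

The reactant gathers three groups around one carbon. C6 bears a methyl group, is joined by a double bond to N9, and holds the azide chain through N7, while N9 in turn bears a tert-butyl group. Along the chain, N7 is bonded to N5 and N5 to N4, with a formal positive charge on N5 and a formal negative charge on N4. The step is drawn as `CC(C)(C)/[N:9]=[C:6](\C)[N:7]=[N+:5]=[N-:4]>>CC(C)(C)[n:9]1[c:6](C)[n:7][n:5][n:4]1`. As drawn, from left to right, this step is an azide-tetrazole ring closure.

The drawn product holds a five-membered ring of one carbon and four nitrogens, with the methyl group on the carbon and the tert-butyl group on a nitrogen, and it carries no formal charges. Read by the labels, the ring runs from N9 to C6, on to N7, N5 and N4, and back to N9. N9 and N4 are the two ends of the open chain, so N9-N4 forms, and this is the one new bond of the step. Every other atom keeps its neighbours: N7 stands between C6 and N5 in both structures, and the methyl group stays on C6. N9-C6, C6-N7 and N5-N4 are drawn as double, single and double in the reactant, and in the product all three are ring bonds.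

The questions that remain open concern the path. Where on it does the transition state lie? How high is that saddle point? How is the path divided? And where does the new bond pass the midpoint of its change?

Two conventions apply to everything that comes next. By bond order is meant the Wiberg bond order in the IAO basis. Unless something else is named, an energy here is an electronic energy at B3LYP-D3(BJ)/def2-SVP in the gas phase, and a barrier is counted from the minimum at the reactant end of the path.

The gap to follow along the path is the one between the two ends of the chain. 1% into the stretch of the path in which the bonds change, the electronic energy at B3LYP-D3(BJ)/def2-SVP in the gas phase stands at 8.8 kcal/mol above the minimum at the reactant end of the path; N9-N4 is 2.55 Å long (bond order 0.11). The next thing to locate is the saddle point. The transition state lies at 31% of the stretch of the path in which the bonds change. Judged by how far the bond changes have come, the transition state is early. The climb to that saddle point comes out as an 11.6 kcal/mol barrier in electronic energy above the minimum at the reactant end of the path at B3LYP-D3(BJ)/def2-SVP in the gas phase. Beside it stands a 12.3 kcal/mol barrier in electronic energy above the minimum at the reactant end of the path at ωB97M-V/def2-TZVP//B3LYP-D3(BJ)/def2-SVP in the gas phase. The division of the path is the next matter. The path has a single stage. Attention now moves to the new ring bond itself. N9-N4 reaches half of its change at 58% of the stretch of the path in which the bonds change. The far side of the stretch comes next, with the same two atoms still the ones to look at. 96% into the stretch of the path in which the bonds change, the electronic energy at B3LYP-D3(BJ)/def2-SVP in the gas phase stands at 11.6 kcal/mol below the minimum at the reactant end of the path; N9-N4 is 1.46 Å long (bond order 1.11). The point at 96% of that stretch is not the path's end: its energy stands 7.1 kcal/mol above the minimum at the product end of the path. The calculation gives a -18.7 kcal/mol reaction energy in electronic energy between the minima at the two ends of the path at B3LYP-D3(BJ)/def2-SVP in the gas phase.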